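The forecaster's first thought on seeing `[C@@H]1(Sc2[c:9]([cH:4][c:8](O)c3C[C@H](O)[C@H](Oc32)c2ccc(O)c(O)c2)[O:6][C:5]([CH:1]=[CH2:2])(C)C)O[C@H](CO)[C@@H](O)[C@@H]([C@H]1O)O>>O[C@@H]1[C@@H](CO)O[C@@H](SC2[C:9]([C@@H:4]([C:8](O)=C3C[C@@H]([C@H](OC3=2)c2ccc(O)c(O)c2)O)[CH2:2][CH:1]=[C:5](C)C)=[O:6])[C@H](O)[C@H]1O` was of what the ring would have to give up.

The drawing shows a Claisen rearrangement of an allyl aryl ether.

What do the structures show? In the reactant, O6 links the ring carbon C9 to C5, and C5 bears two methyl groups and the vinyl group of C1 and C2. The ring carbon C4 stands next to C9 and carries a hydrogen, and C8 next to it carries a hydroxyl group. C2-C4 forms and C5-O6 breaks. In the product, O6-C9 turns into a double bond, C1-C5 turns into a double bond, and C2-C1 turns into a single bond.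

How high should the barrier be? The forecaster reasoned that dearomatization of the ring would be the main cost. It thought this cost should keep the barrier high. Several features should bring it down. The forecaster argued that C5 is tertiary and that the breaking bond should therefore be weak. It reasoned that the two methyl groups would stabilize the allyl fragment by holding positive character at C5 and C2. It judged that the hydroxyl group on C8 and the ring oxygen para to C4 would raise the nucleophilicity of C4. It assumed that so oxygenated a ring would lose less on dearomatization. The forecaster thought that bringing the dimethyl carbon close to the ring would cost a little. It concluded that the lowering features would outweigh this cost.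

What should the transition state look like? The forecaster pictured it as early and dissociative. It reasoned that the tertiary carbon-oxygen bond stretches readily, so C5-O6 should be stretched a good deal. The forecaster expected C2-C4 to remain long because the terminal vinyl carbon would be only loosely engaged.

Now the calculation. Behind both geometries and energies stands OrbMol v2, a neural network potential. Values are gas-phase electronic energy, counted from the minimum on the reactant side, unless said otherwise.

This step carries a 31.6 kcal/mol barrier. The blind guess of 30.0 kcal/mol for the barrier turned out 1.6 kcal/mol too low. Its energy balance is a reaction energy of 2.0 kcal/mol, between the path's two minima. The path began from one initial conformer.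

What do the bonds around the reacting atoms look like at the saddle point? Wiberg bond orders come from GFN2-xTB. The calculation finds an O6-C9 bond order of 1.41 at the saddle point, a C1-C5 bond order of 1.37 and a C2-C1 bond order of 1.52. Within the ring it shows a C9-C4 bond order of 1.19 and a C4-C8 bond order of 1.25.

The breaking bond comes next. Its bond order stands as a C5-O6 bond order of 0.26. The optimised structures show C5-O6 measuring 1.46 Å at the reactant end of the path and C5-O6 at 2.13 Å at the transition state. The guess of 2.35 Å for C5-O6 was 0.22 Å too long.

The forming bond remains. Its bond order stands as a C2-C4 bond order of 0.30. The optimised structures show C2-C4 at 1.56 Å at the path's product end and C2-C4 at 2.22 Å at the saddle. The guess of 2.45 Å for C2-C4 proved 0.23 Å too long. The potential imitates ωB97M-V with def2-TZVPD. The energy of the saddle point was lowered by three tenths of a kcal/mol, a shift fitted to DFT on similar steps.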